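The ring of atoms in which the bonds change is where to start, and it can be read off this reaction: `COC(=O)C[N+:9](=[CH2:7])[O-:1].C[C:2]([N+](=O)[O-])=[CH2:8]>>COC(=O)C[N:9]1[CH2:7][CH2:8][C@@:2](C)([N+](=O)[O-])[O:1]1`. As drawn, from left to right, this step is a 1,3-dipolar cycloaddition of a nitrone to an alkene.

Five reacting atoms make up that ring at the saddle point: O1, N9 and C7 come from one molecule, C8 and C2 from the other. The shape of the transition state is exo.

Take the nitrone, `COC(=O)C[N+:9](=[CH2:7])[O-:1]`. Its three reacting atoms stand in a chain, C7, N9, O1. C7 is a methylene end, with two hydrogens, joined to N9 by a double bond. N9 carries the formal positive charge. O1 is bonded to N9 alone and carries the formal negative charge. The third substituent on N9 stands outside the reacting atoms: a methylene group that leads on to a methyl ester group. The ester group is set off from N9 by that methylene, and none of its atoms is a reacting atom.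

The alkene, `C[C:2]([N+](=O)[O-])=[CH2:8]`, brings the other two carbons. C8 is again a methylene end with two hydrogens. C2 carries no hydrogen: it bears a methyl group and a nitro group, with the nitrogen of the nitro group bonded straight to C2. All the substituents of this double bond other than hydrogen stand on C2, and C8 has none.

Now the bonds. Two bonds form: C7-C8 joins the two methylene ends, and O1-C2 joins the oxygen of the nitrone to the substituted alkene carbon. C7-N9 drops to a single bond, and C8-C2 drops to a single bond. No bond is drawn as breaking, and every atom of both molecules ends up in the one product, `COC(=O)C[N:9]1[CH2:7][CH2:8][C@@:2](C)([N+](=O)[O-])[O:1]1`. The ring of the product, as drawn, closes through N9, C7, C8, C2 and O1. N9 keeps its methylene and ester group, and it has lost its formal charge, as has O1. N9-O1 is drawn as a single bond on both sides. C2 keeps its methyl and nitro groups and now also holds O1 and C8, four different groups on one carbon, drawn with one fixed configuration.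

Counted from the complex of the two partners, the energies are electronic, at B3LYP-D3(BJ)/def2-SVP in the gas phase; how far a bond has come is measured by the share made of its change in Wiberg bond order from end to end of the path. 8.2 kcal/mol is the barrier, -28.3 kcal/mol the reaction energy. The saddle point in numbers: C7-C8 2.10 Å (bond order 0.43) and O1-C2 2.24 Å (bond order 0.25). There the two forming bonds have come 33% of their way on the mean; in its class, 415 steps computed alike, the median is 39% and eight of ten lie between 30% and 42%: this step lies inside that span. Of these steps the half with a reaction energy of -20.9 kcal/mol or under has its saddle points at a median of 37%, the other half at 41%: in this class the bonds have come less far at the saddle points of the more downhill steps; this step is of the more downhill half. From class to class: of the 87 classes computed alike, the third whose median reaction energies are the most downhill (-107.9 kcal/mol to -31.5 kcal/mol) has its classes' saddle points at a median of 27%, the middle third 39%, the third at the uphill end (-9.5 kcal/mol to +39.7 kcal/mol) 51%; this step's class, at -20.9 kcal/mol, is of the middle third; for related steps textbooks know this direction, the more downhill the earlier the saddle point, as the Hammond postulate. Eight of ten or more of the steps of this step's class keep within 9 points of its median; allow for as much on a next step of the class; less far the more downhill that next step is.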